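For the step `N#C[C@@H:4]1[C:3](=O)[CH:9]=[C:8]1Oc1ccccc1>>N#C/[CH:4]=[C:8](/Oc1ccccc1)[CH:9]=[C:3]=O`, which bonds change, what barrier does the calculation give, and what is to be allowed for on a next step of its class? On C4 sit the cyano group and one hydrogen, and C4 is the one stereocentre of the reactant. On C8 sits the phenoxy group, attached through its oxygen. C3 carries the carbonyl oxygen, and C9 carries one hydrogen. The reactant `N#C[C@@H:4]1[C:3](=O)[CH:9]=[C:8]1Oc1ccccc1` has a ring of four carbon atoms. C3 is bonded to C4 and C9, and C8 is bonded to C4 and C9, with a double bond between C8 and C9. The step drawn here, read from left to right, is an electrocyclic ring opening of a cyclobutenone to a vinylketene.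

One bond breaks: C3-C4, the ring bond between the carbonyl carbon and the carbon that bears the cyano group. No new sigma bond forms between any two atoms. Three other bonds change their drawn order. C3-C9 rises to a double bond. C8-C4 rises to a double bond. C9-C8 drops to a single bond. Every substituent stays on the atom that held it in the reactant, and no hydrogen changes place. The product `N#C/[CH:4]=[C:8](\[CH:9]=[C:3]=O)Oc1ccccc1` is an open chain. Its new features are the ketene unit, in which C3 is double-bonded to both its oxygen and C9, and the new double bond between C4 and C8. C4 is no longer a stereocentre. As drawn, the cyano group and the phenoxy group stand on opposite sides of that new double bond.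

The geometries come from B3LYP-D3(BJ)/def2-SVP; the barriers, electronic energies in the gas phase, count from the minimum at the reactant end of the path. From B3LYP-D3(BJ)/def2-SVP to ωB97M-V/def2-TZVP this step's barrier goes from 18.1 kcal/mol to 21.0 kcal/mol: by +2.9 kcal/mol. In its class, 95 steps computed alike, the same change comes to +4.1 kcal/mol in the median and to between +2.9 kcal/mol and +5.1 kcal/mol in eight of ten: this step lies at the lower edge of that span. For a next step of this class computed alike: add the class's median to the barrier at B3LYP-D3(BJ)/def2-SVP and allow for 1.2 kcal/mol: in eight of ten or more of these steps the sum lay that near the barrier at ωB97M-V/def2-TZVP. For this step the sum is 22.2 kcal/mol and the barrier at ωB97M-V/def2-TZVP 21.0 kcal/mol: 1.2 kcal/mol apart, within the allowance; taken as it is, the barrier at B3LYP-D3(BJ)/def2-SVP misses that at ωB97M-V/def2-TZVP by 2.9 kcal/mol; this step is itself among the 95 steps counted.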